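`C[CH2:5][C@H:6](O)[C:4](N)=O`

You ask: which bonds change when this hydroxy amide is split into two molecules and the two are then joined into a ring, and how high are the two barriers?

In step 1 C4-H5 forms and C5-H5 and C6-C4 break. To see what that leaves, read the starting molecule, `CC[C@H](O)C(N)=O`, written with labels as `C[CH2:5][C@H:6](O)[C:4](N)=[O:3]`. C6 is the carbon that bears the hydroxyl group. On one side it is bonded to C4, the carbon of the amide group, which also holds the amino group and the double-bonded oxygen O3. On its other side stands C5, a methylene carbon that holds a methyl group and two hydrogens, one of them named H5. Where C6-C4 breaks, the amide group is cut off from the carbon chain, and the one molecule becomes two. Where C5-H5 breaks and C4-H5 forms, this hydrogen stands on the amide carbon in place of the chain. C5 and C6 each have an open valence, and the drawing closes it between them: C6-C5 rises to a double bond.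

The product side is `C/[CH:5]=[CH:6]\O` and `N[CH:4]=[O:3]`. One molecule is a three-carbon enol, with the hydroxyl group on C6 and the methyl group on C5. Its companion is formamide, whose carbon C4 carries the former H5, the amino group and O3.

Between the two sides stands the saddle point, a single still picture. There the reacting atoms H5, C5, C6 and C4 form a ring of four atoms. How far apart are they? The optimised structure has C4-H5 at 1.23 Å and C5-H5 at 1.67 Å and C6-C4 at 1.72 Å at the saddle point of step 1. How much bonding do these contacts hold? On the measures used: bond orders are Wiberg bond orders in the IAO basis and charges are IAO charges, at B3LYP-D3(BJ)/def2-SVP on the data set's geometries. In these terms the calculation finds a C4-H5 bond order of 0.63 at the saddle point of step 1, a C5-H5 bond order of 0.22 and a C6-C4 bond order of 0.66. The bond between the two chain carbons comes with a C6-C5 bond order of 1.13.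

Now the energies.

At B3LYP-D3/TZVP in the gas phase, all energies are electronic energies, without zero-point or thermal corrections; a barrier counts from the side before its step, each molecule optimised on its own. From the RGD1 data set come the energies, at B3LYP-D3/TZVP; from us the bond orders and charges, at B3LYP-D3(BJ)/def2-SVP on its geometries; the set tied each saddle point to its reaction by a trained classifier and reports no path followed from any of them at a DFT level.

How high is the climb for this splitting? The answer is a barrier of 96.3 kcal/mol for step 1. The two products come with a reaction energy of 25.8 kcal/mol for step 1. The way back has a reverse barrier of 70.5 kcal/mol for step 1.

One note on the labels is due here.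

An atom keeps its label through the whole chain. Among like atoms of a molecule, which one carries a label on is our convention, no finding.

In step 2 C5-C4 and C6-O3 form. The reactants are the two molecules just made, `C/[CH:5]=[CH:6]\O` and `N[CH:4]=[O:3]`. C5 and C6 are the two carbons of the enol's double bond; C4 and O3 are the two atoms of formamide's carbonyl group. Each atom of one double bond finds a partner in the other: C5-C4 forms between carbon and carbon, and C6-O3 forms between carbon and oxygen. In the drawings C6-C5 drops to a single bond, and C4-O3 drops to a single bond. The two molecules become one, `C[C@@H]1[C@H](N)O[C@@H]1O`, with labels `C[C@@H:5]1[C@H:4](N)[O:3][C@@H:6]1O`. It holds a ring of four members, three carbons and one oxygen. Around that ring, C5 bears the methyl group, C4 the amino group and H5, and C6 the hydroxyl group. C6 is bonded to two oxygen atoms, O3 and that of the hydroxyl group. C4 has four single bonds, and the amide group is gone.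

What does the picture between these two sides look like? The four reacting atoms C5, C4, O3 and C6 form a ring of four atoms at the saddle point. This structure shows C5-C4 at 1.93 Å and C6-O3 at 2.01 Å at the saddle point of step 2. Which of the two new contacts holds the greater bond order? Computed there are a C5-C4 bond order of 0.50 and a C6-O3 bond order of 0.32. For the carbon-carbon bond of the enol and the carbon-oxygen bond of formamide the values are a C6-C5 bond order of 1.20 and a C4-O3 bond order of 1.19.

How high is this climb? It comes out as a barrier of 49.4 kcal/mol for step 2. The ring product comes with a reaction energy of 6.2 kcal/mol for step 2. The way back has a reverse barrier of 43.2 kcal/mol for step 2.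

What does the profile look like when the two steps are laid end to end?

Each step is an entry of its own in the data set; we have joined them: one entry's product side is the next entry's reactant side, and its energies in the two entries agree within 0.05 kcal/mol. Whether a molecule would take this road, the numbers do not say.

On the last side: this chain ends 32.0 kcal/mol above the starting molecule. On the top of the profile: the highest point of this chain is the saddle point of step 1, 96.3 kcal/mol above the starting molecule. On the two barriers set side by side: judged by electronic energy, step 1 is the slowest step of this chain: its barrier, 96.3 kcal/mol, is the largest, and it is also the largest rise to any later saddle point. For the second step's saddle point: step 2's barrier, 49.4 kcal/mol, is counted from the products of step 1, which lie 25.8 kcal/mol above the starting molecule: so the saddle point of step 2 lies 75.2 kcal/mol above the starting molecule.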